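`c1ccc([C:2]#[N+:9][CH2-:8])cc1.COC(=O)OC[C:6]#[CH:5]>>COC(=O)OC[C:6]1=[CH:5][CH2:8][N:9]=[C:2]1c1ccccc1`

`c1ccc([C:2]#[N+:9][CH2-:8])cc1.FC(F)(F)C[C:6]#[CH:5]>>FC(F)(F)C[C:6]1=[CH:5][CH2:8][N:9]=[C:2]1c1ccccc1`

As drawn, from left to right, either reaction is a 1,3-dipolar cycloaddition of a nitrile ylide to an alkyne.

The single change between the two structures lies in the alkyne: the methoxycarbonyloxy member bears a methoxycarbonyloxy group at the position where the trifluoromethyl member bears a trifluoromethyl group. The ylide is the same molecule in each reaction, with a phenyl ring on C2, a formal positive charge on N9 and a formal negative charge on the methylene end, C8. Its reacting atoms form the chain C2, N9, C8. The alkyne is terminal in each reaction: C5 carries the hydrogen, and C6 carries a methylene carbon, which in turn carries the varied group. The methoxycarbonyloxy group is attached to that methylene carbon through an oxygen atom, the trifluoromethyl group through its own carbon. Two bonds form in each reaction, C2-C6 and C8-C5, and no bond is drawn as breaking. C6-C5, a triple bond in the alkyne, is a double bond in the product, and so is C2-N9, a triple bond in the ylide. The varied group stands on neither C6 nor C5, nor directly next to either: the methylene carbon lies between it and C6. Each product holds a five-membered ring with one nitrogen atom and two double bonds, one between carbon atoms and one between carbon and nitrogen. That ring runs C2, C6, C5, C8, N9, with the phenyl ring on C2 and the methylene carbon and its group on C6.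

Two barriers that lie 1.0 kcal/mol or less apart count as too close to call; both levels use one set of geometries, optimised at B3LYP-D3(BJ)/def2-SVP; electronic energy and the gas phase apply to every barrier here; both members' barriers are counted from the separated molecules.

For the methoxycarbonyloxy member the barrier at M06-2X/def2-TZVP is 4.5 kcal/mol, for the trifluoromethyl member it is 7.4 kcal/mol; the methoxycarbonyloxy member's is the lower by 2.9 kcal/mol.

The methoxycarbonyloxy member comes to a barrier of 4.0 kcal/mol at ωB97M-V/def2-TZVP, the trifluoromethyl member to one of 6.8 kcal/mol; the methoxycarbonyloxy member's is the lower by 2.8 kcal/mol.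

The barriers move by -0.5 kcal/mol for the methoxycarbonyloxy member and by -0.6 kcal/mol for the trifluoromethyl member between M06-2X/def2-TZVP and ωB97M-V/def2-TZVP; the trifluoromethyl member's barrier less the methoxycarbonyloxy member's makes a gap of +2.9 kcal/mol before the change and of +2.8 kcal/mol after, a move of 0.1 kcal/mol.

With 218 pairs of 239 reactions of this class counted, barriers move by 0.4 kcal/mol in the median, gaps by 0.2 kcal/mol, each taken without its sign; in eight of ten pairs the gap moves by 0.3 kcal/mol at most; among the 131 pairs with a called gap at M06-2X/def2-TZVP the order is the same at ωB97M-V/def2-TZVP for 126, the other way round for none and too close to call for 5; the count takes in this pair too.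

Should a further pair of this class come up, the gap at ωB97M-V/def2-TZVP is usually found within 0.3 kcal/mol of the gap at M06-2X/def2-TZVP; a single barrier is another matter: its median move, 0.4 kcal/mol, is at least twice the gap's, 0.2 kcal/mol; these numbers leave aside how near either level comes to the truth.

For this pair the gap's move is 0.1 kcal/mol: within the 0.3 kcal/mol that covers eight cases of ten; and the order stands: the lower barrier is the methoxycarbonyloxy member's at M06-2X/def2-TZVP and at ωB97M-V/def2-TZVP.

How often such an estimate holds was counted on some computed cases of the class; for further cases it may hold less often.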